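Here is the problem for the board: `NC(=O)[C@H:6]1[N+:3]([CH2-:9])=[N:8][CH2:1][CH2:7]1>>[N:8]([N:3]=[CH2:9])=[CH2:1].NC(=O)[CH:6]=[CH2:7]`. We want the height of the barrier above the reactant and the lengths of the two breaking bonds, C6-N3 and C7-C1, at the transition state. The convention for every number comes next. Bond orders (Wiberg, IAO basis) and IAO charges are ours, at B3LYP-D3(BJ)/def2-SVP on the geometries of the RGD1 data set. The saddle point and the energies are that set's own: electronic energies at B3LYP-D3/TZVP in the gas phase, each side as the set optimised it, each molecule on its own. The set assigned the saddle point to this reaction with a trained classifier, and it reports no path followed from it at a DFT level.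

Let us read the structures. The reactant `[CH2-:9][N+:3]1=[N:8][CH2:1][CH2:7][C@H:6]1C(N)=O` is a ring of five atoms, N3, N8, C1, C7 and C6. N3 bears a formal positive charge and the exocyclic methylene C9, which bears the negative one. C6 bears the carboxamide group. On the product side we see two molecules, `[CH2:1]=[N:8][N:3]=[CH2:9]` and `[CH2:7]=[CH:6]C(N)=O`. So the ring falls apart: C6-N3 breaks and C7-C1 breaks, while C6-C7 rises to a double bond, C1-N8 rises to a double bond, N3-C9 rises to a double bond and N3-N8 drops to a single bond. At the transition state the reacting atoms form a ring of five atoms.

What do we have to settle? How long is each breaking bond at the saddle point? The optimised saddle point has C6-N3 at 2.25 Å and C7-C1 at 2.00 Å at the transition state. Do the two bonds stand at the same share of their change there? On the bond orders: the bond order of C7-C1 at the transition state, 0.50, is larger than that of C6-N3, 0.26. In shares, C6-N3 has made 71% of its change in bond order at the transition state, and C7-C1 has made 49% of its change in bond order. Where does the saddle point sit between the two sides? By the calculation, the saddle point is central.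

How high is the climb? The calculation gives a barrier above the reactant that comes to 27.4 kcal/mol. What does the fragmentation cost overall? The computed result is a reaction energy that comes to 10.6 kcal/mol. For the way back, the cycloaddition of the two products, there is a 16.8 kcal/mol reverse barrier above the separate products.

Answer: a barrier of 27.4 kcal/mol above the reactant at B3LYP-D3/TZVP; C6-N3 at 2.25 Å and C7-C1 at 2.00 Å at the transition state.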